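The forecaster reasoned that an ylide with only a methyl on its nitrogen would be a strong electron donor. What has to be known next is the step itself, as drawn: `C[N+:1](=[CH2:6])[CH2-:7].CCO[CH:3]=[C:2](C)C>>CCO[C@@H:3]1[CH2:6][N:1](C)[CH2:7][C:2]1(C)C`. As drawn, from left to right, this step is a 1,3-dipolar cycloaddition of an azomethine ylide to an alkene. Partner A is `[CH2:6]=[N+:1]([CH2-:7])C`, which bears N1, C6 and C7, and partner B is `CCO[CH:3]=[C:2](C)C`, which bears C2 and C3.

In the drawing, C3 carries the ethoxy group and one hydrogen, and C2 carries two methyl groups. Two bonds form, C6-C3 and C7-C2, and they close a ring of five atoms that holds N1.

What should such a pair cost? The forecaster reasoned that the orbital match would be poor because the ethoxy group made partner B a donor as well. It argued that a poor match would push the barrier up. The forecaster assumed that bringing two molecules together would carry an entropic penalty on top of the electronic barrier.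

How close should the reacting carbons stand at the transition state? The forecaster judged that C2 would be the harder carbon to reach because it would become a quaternary centre bearing both methyl groups. It concluded that C7-C2 should stay long and that C6-C3 should be clearly the shorter of the two. And where on the path should that point lie? It reasoned that the transition state should be early because the step would release energy and the ylide would be highly reactive.

Start with the geometry. The optimised transition state has a C6-C3 distance of 2.40 Å at the transition state. The forecast of 2.20 Å for C6-C3 was 0.20 Å too short. The other new bond stands at a C7-C2 distance of 2.46 Å. The forecast of 2.55 Å for C7-C2 was 0.09 Å too long, which counts as a hit. In the product the calculation has a C6-C3 distance of 1.55 Å at the product end of the path and a C7-C2 distance of 1.54 Å.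

Does one saddle point carry the whole step? The optimised structure has a single imaginary frequency of 370i cm-1, and of the stretching of the two forming bonds in the imaginary mode, C6-C3 makes up 52%. The path runs in one stage.

How far have the bonds come at that point? By bond order is meant the Wiberg bond order in the IAO basis, by charge the IAO charge, at B3LYP-D3(BJ)/def2-SVP. The saddle point shows a bond order of 0.28 for C6-C3 at the transition state and a bond order of 0.25 for C7-C2. C6-C3 has made 28% of its change in bond order, and C7-C2 has made 26% of its change in bond order. The two forming bonds have made 27% of their change in bond order on average. The blind forecast that the transition state would be early holds: the transition state is early.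

Do the two new bonds keep pace? C6-C3 and C7-C2 are about equally far along at the transition state, with a synchronicity of 0.96 at the transition state. Inside the partners the saddle point has a bond order of 1.32 for C6-N1 at the transition state, a bond order of 1.55 for C3-C2 and a bond order of 1.33 for N1-C7. How much charge passes between the partners there? Partner A has given up 0.12 e of charge at the transition state, and partner B has taken up 0.12 e of charge at the transition state.

That leaves the question of energy. Unless something else is named, barriers are counted from the separated molecules and given in free energy (low modes after Grimme, 1 M), in the gas phase, at ωB97X-D/def2-TZVP//B3LYP-D3(BJ)/def2-SVP. The path computed for this step runs through the endo saddle point, though the exo one is lower in energy. For the step as a whole the calculation has a reaction energy that comes to -50.5 kcal/mol in free energy (low modes after Grimme, 1 M) between the separate, relaxed molecules of the two sides at ωB97X-D/def2-TZVP//B3LYP-D3(BJ)/def2-SVP in the gas phase. For the climb to the saddle point it brings a 20.1 kcal/mol barrier in free energy (low modes after Grimme, 1 M) above the separated molecules at ωB97X-D/def2-TZVP//B3LYP-D3(BJ)/def2-SVP in the gas phase. The blind forecast of 27.0 kcal/mol for the barrier in free energy (low modes after Grimme, 1 M) above the separated molecules at ωB97X-D/def2-TZVP//B3LYP-D3(BJ)/def2-SVP in the gas phase was 6.9 kcal/mol too high.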